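In `C[SiH:2](C)[C:9](c1ccoc1)=[O:7]>>C[SiH:2](C)[O:7][C:9]c1ccoc1`, the carbonyl carbon C9 on the left side carries two groups besides O7: a dimethylsilyl group, bonded through its silicon Si2, and a furan ring. The furan is a five-membered ring of four carbons and one oxygen, and it is attached at a position beta to that oxygen, with one ring carbon between the attachment point and the ring oxygen. Si2 bears one hydrogen and two methyl groups. The step drawn here, read from left to right, is a 1,2-shift of silicon from carbon to oxygen in an acylsilane. The reactant, `C[SiH:2](C)[C:9](=[O:7])c1ccoc1`, is a neutral acylsilane whose acyl carbon is C9. The product, `C[SiH:2](C)[O:7][C:9]c1ccoc1`, is a neutral carbene: as drawn, C9 has two bonds, carries no hydrogen and bears no formal charge. Si2-O7 is the new bond on the product side, and it joins the silicon to the oxygen of the carbonyl group. Si2-C9 breaks. C9-O7 drops to a single bond. On the left, O7 is a terminal oxygen with one neighbour; on the right, it is a two-coordinate oxygen bridging Si2 and C9. C9 is three-coordinate on the left and two-coordinate on the right. The two structures are isomers. The level is B3LYP-D3(BJ)/def2-SVP in the gas phase, for geometries and harmonic frequencies too; throughout this class one molecule becomes another; for both reaction energies the reactant side's energy is taken off the product side's: a difference between the reactant and the product, each at its lowest located minimum. This step's reaction energy is 31.4 kcal/mol in electronic energy and 30.6 kcal/mol with zero-point energy: a correction of -0.8 kcal/mol. The correction is a change in zero-point energy, the energy that every vibration keeps even at absolute zero: no molecule is gained or lost here, so the correction reflects stiffer or softer vibrations, not more or fewer of them. Class aside, over 14,077 computed steps in which one molecule becomes another, none larger than 26 non-hydrogen atoms, the correction has a median of 0.0 kcal/mol, and four in five lie between -0.9 kcal/mol and +1.8 kcal/mol; a step of an unknown class can go by its electronic reaction energy alone, give or take 1.8 kcal/mol. -0.7 kcal/mol is the median correction of 105 counted steps of this one class; four in five of them lie from -0.9 kcal/mol to -0.3 kcal/mol; this step lies inside that range. To estimate the reaction energy with zero-point energy of a further step of this class, take 0.7 kcal/mol off its electronic reaction energy and allow 0.4 kcal/mol, that range's farthest reach from its median; both margins are on the correction between the two kinds of energy, neither on the level's own error. This step by the coarser rule: 31.4 kcal/mol unchanged, against 30.6 kcal/mol from the calculation, a gap of 0.8 kcal/mol, inside that rule's margin of 1.8 kcal/mol. The class's rule, worked likewise: 31.4 kcal/mol less 0.7 kcal/mol gives 30.7 kcal/mol, 0.1 kcal/mol from the computed 30.6 kcal/mol, inside the class's margin of 0.4 kcal/mol; the nearer estimate is the class's.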